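What could the forecaster see, and what not? It saw the drawn structures, the list of bonds that change, and the method and medium that were to be used. It saw no length, no bond order and no energy of the calculation.

What do the structures themselves say? The reactant is `[H]/N=[C:2](\C)[N:9](N)[CH2:6][OH:7]`. In it N9 carries three groups: the carbon C2 with its imine nitrogen and its methyl group, an amino group, and the methylene carbon C6, which bears the hydroxyl oxygen O7. The products are `N[N:9]=[CH2:6]` and `[H]/N=[C:2](/C)[OH:7]`. Set side by side, the two drawings show what must change. C2-O7 forms. N9-C2 breaks, and C6-O7 breaks. C6-N9 rises to a double bond. The oxygen keeps its hydrogen on both sides. The four reacting atoms C2, N9, C6 and O7 form a ring of four atoms at the transition state.

How did the forecaster reason toward a barrier? The forecaster reasoned that C2 sits between two nitrogens and would therefore be a reluctant acceptor for an incoming oxygen. It thought the hydroxyl oxygen would be no strong nucleophile. N9 was expected to leave only because its lone pair could fold into the new double bond to C6. The forecaster argued that a four-centre arrangement should suffer from poor orbital overlap and from tight angles. It reasoned that the polar heteroatoms would soften this penalty somewhat, and that the methyl and amino groups would stay spectators. From this the forecaster concluded that the barrier should be a demanding one.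

How did it reason toward the look of the transition state? The forecaster judged that the bonds made and the bonds broken would be of like strength. It assumed that the product pair would be neither strongly stabilised nor strongly destabilised against the reactant. A transition state in the middle between the two sides was therefore expected. The forecaster pictured the oxygen shared almost evenly between its two carbons, so that both carbon-oxygen distances should come out alike.

The RGD1 data set gives the saddle point and the energies: electronic energies at B3LYP-D3/TZVP in the gas phase, each side as the set optimised it, each molecule on its own. Ours, on the set's geometries, are the bond orders (Wiberg, IAO basis) and the IAO charges, at B3LYP-D3(BJ)/def2-SVP. The set assigned the saddle point to this reaction with a trained classifier, and it reports no path followed from it at a DFT level.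

Where does the oxygen stand at the saddle point? Toward its new partner the optimised structure has a C2-O7 distance of 1.84 Å at the transition state. For this forming bond, the forecast of 1.95 Å for C2-O7 is 0.11 Å longer than the calculated value and counts as a hit.

And toward the carbon that it leaves? Here the geometry shows a C6-O7 distance of 1.93 Å. The forecast of 1.95 Å for C6-O7 is 0.02 Å longer than the calculated value and counts as a hit.

What of the third bond of the ring that is made or broken? The saddle point has an N9-C2 distance of 1.90 Å, and the bond orders put N9-C2 with a bond order of 0.45. The fourth side of the ring appears as C6-N9 with a bond order of 1.46.

How far has each bond changed at the saddle point? By bond order, C2-O7 stands at 44% of its change in bond order. Of the two breaking bonds, N9-C2 stands at 61% of its change in bond order, and C6-O7 stands at 58% of its change in bond order. At the transition state, N9-C2 and C6-O7 are about equally far along. On average the three forming and breaking bonds stand at 54% of their change in bond order at the transition state. The same picture carries a synchronicity of 0.91 at the transition state. As to where the transition state lies between the two sides, the blind forecast that the transition state would be central holds: this is a central transition state.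

How do the two sides compare in energy? The calculation gives a reaction energy of 11.0 kcal/mol. At this level, the separate products lie uphill of the rough balance that the forecaster assumed. For the way back there is a 62.2 kcal/mol reverse barrier above the separate products.

How high is the forward climb? The data set's energies yield a barrier above the reactant that comes to 73.2 kcal/mol. On this height, the blind forecast of 40.0 kcal/mol for the barrier lies 33.2 kcal/mol under the calculated value.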